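Let us put the two structures on the board, `[H]/N=[C:2]1\[N:1](C)[C:3]1(C)[CH2:8]C` on the left and `[H]/N=[C:2]([CH2:8]C)/[C:3](C)=[N:1]/C` on the right. On seeing them, the forecaster thought of a three-membered ring that opens while the ethyl group shifts from one ring carbon to its neighbour. We can read the bookkeeping off the drawings ourselves. In the reactant N1, C2 and C3 make up the small ring, N1 bears a methyl group, C3 bears a methyl group and the ethyl group through C8, and C2 has the exocyclic imine nitrogen. In the product N1-C2 is broken. C3-C8 breaks as well, and C8-C2 forms as a new bond. C3-N1 rises to a double bond. The four reacting atoms N1, C2, C3 and C8 form a ring of four at the saddle point.

Now the reasoning from the structures alone. The forecaster pictured a single transition state with the ring bond between nitrogen and C2 stretched and with C8 bridging C3 and C2. It reasoned that stretching this ring bond would leave C2 short of electrons, and that this would invite the alkyl group to migrate. The forecaster argued that the methyl group on C3 and the lone pair on N1 would steady the positive charge left at C3. The forecaster judged that the product should lie below the reactant because the small ring is gone and two conjugated imine units appear. It reasoned that a shift with reorganisation at three centres would nonetheless cost energy, and its barrier was guessed on that footing. For the geometry the forecaster expected the breaking bond to C8 to be moderately stretched and the forming bond to C8 to be long. The transition state was expected to be central.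

We turn to the saddle point as the calculation gives it, which shows lengths of 2.19 Å for C8-C2 and 1.94 Å for C3-C8 and 2.32 Å for N1-C2 at the transition state. A word on terms: by bond order is meant the Wiberg bond order in the IAO basis, by charge the IAO charge, at B3LYP-D3(BJ)/def2-SVP on the data set's geometries. For the migrating carbon the calculation gives C3-C8 with a bond order of 0.46 at the transition state and C8-C2 with a bond order of 0.31. The ring bond appears as N1-C2 with a bond order of 0.20, and beside it we find C3-N1 with a bond order of 1.41. On how far each of the two breaking bonds has changed: N1-C2 stands at 84% of its change in bond order, and C3-C8 stands at 53% of its change in bond order. For the new bond, C8-C2 stands at 32% of its change in bond order. Over all three, on average the three forming and breaking bonds stand at 56% of their change in bond order.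

How high does this saddle point stand? Our convention: what follows is electronic energy at B3LYP-D3/TZVP in the gas phase wherever nothing else is named, with each barrier counted from the reactant as the data set optimised it on its own. Bond orders and charges are ours, at B3LYP-D3(BJ)/def2-SVP on the geometries of the RGD1 data set; the energies are that set's own, at B3LYP-D3/TZVP; the set assigned the saddle point to this reaction with a trained classifier, and it reports no path followed from it at a DFT level. The calculation gives a barrier in electronic energy at B3LYP-D3/TZVP in the gas phase (above the reactant as the data set optimised it on its own) that comes to 67.7 kcal/mol. For the two sides set against each other it gives a reaction energy in electronic energy at B3LYP-D3/TZVP in the gas phase (between the molecules of the two sides, each as the data set optimised it on its own) that comes to -23.8 kcal/mol. For the way back the calculation gives a 91.5 kcal/mol reverse barrier in electronic energy at B3LYP-D3/TZVP in the gas phase (above the product as the data set optimised it on its own).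

Now the verdicts, item by item. On the forming bond: the blind forecast of 2.15 Å for C8-C2 at the transition state came out 0.04 Å too short, which counts as a hit. On the breaking bond to C8: the forecast of 1.95 Å for C3-C8 came out 0.01 Å too long, which counts as a hit. On the character of the saddle point: the blind forecast that the transition state would be central holds: the transition state is central. On the height: the blind forecast of 36.0 kcal/mol for the barrier in electronic energy at B3LYP-D3/TZVP in the gas phase (above the reactant as the data set optimised it on its own) came out 31.7 kcal/mol too low.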